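`C[N+:5]([C-:3](c1ccccc1F)[CH:2]=[CH2:7])=[CH2:8]>>C[N:5]1[C:3](c2ccccc2F)=[CH:2][CH2:7][CH2:8]1`

`C[N+:5]([C-:3](c1cccc(C#N)c1)[CH:2]=[CH2:7])=[CH2:8]>>C[N:5]1[C:3](c2cccc(C#N)c2)=[CH:2][CH2:7][CH2:8]1`

The two reactions shown share their class: either one, taken from left to right as drawn, is a 1,5-electrocyclisation of a C-vinyl azomethine ylide.

The single change between the two structures: C3 carries a 2-fluorophenyl group in the 2-fluorophenyl member and a 3-cyanophenyl group in the 3-cyanophenyl member. Left-hand side of each: an open-chain azomethine ylide. N5 holds a methyl group and the positive formal charge, and it has a double bond to the methylene end C8. C3, bonded to N5, holds the negative formal charge and is also bonded to C2, which has a double bond to the methylene end C7. Right-hand side of each: a neutral five-membered ring with one nitrogen in it.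

For both members, the right-hand side has the new bond C8-C7, which closes the ring. No bond breaks outright, but two double bonds are gone: N5-C8 drops to a single bond, and so does C2-C7. C3-C2 rises to a double bond.

The changed group sits on C3 on both sides: on an atom of C3-C2, next to C2 and N5, and further off from C8-C7. Within that group, the fluorine stands ortho to the aryl carbon bonded to C3, the cyano group meta to it.

The structures of reactants and products were optimised once, at B3LYP-D3(BJ)/def2-SVP, and both levels use them; what is compared throughout is the electronic reaction energy in the gas phase; a difference of 1.0 kcal/mol or less is too close to call; above that, the lower reaction energy is the more negative or less positive one; both reaction energies are defined alike: the difference between the reactant and the product, each at its lowest located minimum, with the left-hand side subtracted.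

At B3LYP/def2-SVP, -37.4 kcal/mol is computed as the reaction energy of the 2-fluorophenyl member, -38.7 kcal/mol as that of the 3-cyanophenyl member; the 3-cyanophenyl member's reaction energy is the lower of the two, by 1.3 kcal/mol.

The 2-fluorophenyl member has a reaction energy of -36.6 kcal/mol at B3LYP-D3(BJ)/def2-SVP, the 3-cyanophenyl member one of -37.9 kcal/mol: a difference of 1.3 kcal/mol, and the 3-cyanophenyl member lies lower.

On paper, the 3-cyanophenyl member's reaction forwards and the 2-fluorophenyl member's backwards add up to an exchange, whose energy is the 3-cyanophenyl member's reaction energy less the 2-fluorophenyl member's.

The 2-fluorophenyl member's reaction energy shifts by +0.8 kcal/mol between B3LYP/def2-SVP and B3LYP-D3(BJ)/def2-SVP; the 3-cyanophenyl member's shifts by +0.8 kcal/mol; the difference is -1.3 kcal/mol both times: unchanged to the tenth.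

Within the class (122 counted pairs from 78 reactions), a reaction energy shifts by 0.6 kcal/mol in the median, a difference by 0.2 kcal/mol (sizes only); eight in ten differences change by 0.7 kcal/mol at most; 107 pairs can be ranked at B3LYP/def2-SVP, and at B3LYP-D3(BJ)/def2-SVP the ranking is unchanged in 105, reversed in none and lost, as too close, in 2; that count includes this pair.

On a further pair from this class, carry the difference at B3LYP/def2-SVP over unchanged; eight times out of ten the difference at B3LYP-D3(BJ)/def2-SVP lies within 0.7 kcal/mol of that; the lower member stays the lower in 105 of 107 pairs that can be ranked; single reaction energies are shifted at least twice as much, 0.6 kcal/mol against 0.2 kcal/mol in the median; agreement between the two settings is counted; the accuracy of either level is a separate matter.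

In this pair the difference is the same to the tenth at both settings, within the rule's 0.7 kcal/mol; the 3-cyanophenyl member stays the lower member, at B3LYP/def2-SVP and at B3LYP-D3(BJ)/def2-SVP.

How often such an estimate holds was counted on some computed cases of the class; for further cases it may hold less often.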